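Read from the structures as drawn, the step is `C=C/[CH:4]=[N+:2](\C)[CH2-:8].[CH:3]#[CH:5]>>C=C[C@@H:4]1[N:2](C)[CH2:8][CH:5]=[CH:3]1`. The step drawn here, read from left to right, is a 1,3-dipolar cycloaddition of an azomethine ylide to an alkyne. In `C=C/[CH:4]=[N+:2](/[CH2-:8])C`, C4 carries a vinyl group and one hydrogen, while C8 is a methylene end bearing the formal negative charge. Between them stands N2, which holds a methyl group and the formal positive charge and is joined to C4 by a double bond. The partner `[CH:3]#[CH:5]` is acetylene, with one hydrogen on each of C3 and C5 and a triple bond between these two carbons. The product `C=C[C@H:4]1[CH:3]=[CH:5][CH2:8][N:2]1C` is a neutral five-membered ring of N2, C4, C3, C5 and C8, with the vinyl group on C4. Its new bonds are C4-C3 and C8-C5. C4-N2 drops to a single bond, and C3-C5 stands in the ring as a double bond. C4 is drawn as a stereocentre in the product, with one configuration given. Reaction energies are differences between the separate, relaxed molecules of the two sides; the geometries come from B3LYP-D3(BJ)/def2-SVP and stay the same at both levels; all energies are electronic energies in the gas phase. For this step the calculation gives a reaction energy of -78.9 kcal/mol at B3LYP-D3(BJ)/def2-SVP and of -72.2 kcal/mol at B3LYP-D3(BJ)/def2-TZVP: a shift of +6.7 kcal/mol. For this class (482 counted steps), shifts run from +5.8 kcal/mol to +8.2 kcal/mol in eight cases of ten, with a median of +7.2 kcal/mol; this step, one of those counted, lies inside that span. Given a further step of the class, add 7.2 kcal/mol to its reaction energy at B3LYP-D3(BJ)/def2-SVP to estimate the one at B3LYP-D3(BJ)/def2-TZVP; 1.4 kcal/mol is the margin (how far that span reaches from its median); that margin is on the change of level alone. This step by the rule: -78.9 kcal/mol plus 7.2 kcal/mol comes to -71.7 kcal/mol; the value computed at B3LYP-D3(BJ)/def2-TZVP is -72.2 kcal/mol; the difference, 0.5 kcal/mol, is inside the margin. B3LYP-D3(BJ)/def2-TZVP puts this step's reaction energy too high: on the same geometries ωB97M-V/def2-TZVP gives -84.0 kcal/mol.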